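For the reaction `C[C:5](O)=[C:8](C)C.N[CH:6]=[O:4]>>C[C:5]1(O)[O:4][CH:6](N)[C:8]1(C)C`, how high is the barrier at each level of theory, and how far does each number stand from the one at the level of the geometry?

C8-C6 and C5-O4 are the two bonds that have to form. C5-C8 drops to a single bond and C6-O4 drops to a single bond, in the same step. Neither of these two pairs of atoms comes apart.

The drawing of the partners says what sits where. In `C[C:8](C)=[C:5](C)O`, C5 carries a methyl group and a hydroxyl group, and C8 carries two methyl groups. In `N[CH:6]=[O:4]`, C6 carries an amino group and a hydrogen, and O4 is the carbonyl oxygen. Each end of one double bond thus finds a partner at one end of the other: C8 goes to C6 and C5 goes to O4. The drawn product `C[C:5]1(O)[O:4][CH:6](N)[C:8]1(C)C` has a four-membered ring of C5, O4, C6 and C8, with the hydroxyl group still on C5 and the amino group still on C6.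

The saddle point of this step, with its ring of four reacting atoms, and the minima on both sides were optimised at B3LYP-D3(BJ)/def2-SVP. Every other level named here is a single point on those geometries. How high does the saddle point stand at the level of the geometry? What do the single points give? By how much does each of them differ from the level of the geometry?

Energies are given in electronic energy at B3LYP-D3(BJ)/def2-SVP in the gas phase, unless something else is named, and a barrier is counted from the separated molecules. At the saddle point, the step has a barrier in electronic energy above the separated molecules at B3LYP-D3(BJ)/def2-SVP in the gas phase that comes to 42.8 kcal/mol. The first single point yields a barrier in electronic energy above the separated molecules at B3LYP/def2-SVP//B3LYP-D3(BJ)/def2-SVP in the gas phase that comes to 49.7 kcal/mol. The second single point yields a barrier in electronic energy above the separated molecules at M06-2X/def2-TZVP//B3LYP-D3(BJ)/def2-SVP in the gas phase that comes to 45.2 kcal/mol. The third leaves the step with a barrier in electronic energy above the separated molecules at ωB97M-V/def2-TZVP//B3LYP-D3(BJ)/def2-SVP in the gas phase that comes to 43.2 kcal/mol.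

Now the shifts against the level of the geometry, in the same order. For the first single point, in electronic energy in the gas phase, the change from B3LYP-D3(BJ)/def2-SVP to B3LYP/def2-SVP//B3LYP-D3(BJ)/def2-SVP raises the barrier, counted from the separated molecules, by 6.9 kcal/mol. For the second, in electronic energy in the gas phase, the change from B3LYP-D3(BJ)/def2-SVP to M06-2X/def2-TZVP//B3LYP-D3(BJ)/def2-SVP raises the barrier, counted from the separated molecules, by 2.4 kcal/mol. For the third, in electronic energy in the gas phase, the change from B3LYP-D3(BJ)/def2-SVP to ωB97M-V/def2-TZVP//B3LYP-D3(BJ)/def2-SVP moves the barrier, counted from the separated molecules, by 0.5 kcal/mol, which counts as about the same.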